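`COCC[S:2]C.COC(=O)[CH2:6][Cl:8]`

I start from the drawing. S2 sits between a methyl group and a two-carbon chain that ends in a methoxy group. It carries no charge. C6 is a methylene carbon. It bears Cl8 on one side and the ester group on the other.

Now the whole step as drawn: `COCC[S:2]C.COC(=O)[CH2:6][Cl:8]>>COCC[S@@+:2](C)[CH2:6]C(=O)OC.[Cl-:8]`.

As drawn, from left to right, this step is a bimolecular alkylation of a sulfide by an alkyl halide to a sulfonium salt.

Two bonds change. S2-C6 forms. C6-Cl8 breaks. On the right S2 holds three carbon groups and a positive charge, and Cl8 stands alone as chloride.

What would one look for from these structures alone? The forecaster reasoned that a neutral sulfur attacking a neutral carbon would separate charge on the way to an ion pair. It thought the medium would ease the climb. It reasoned that the partial charges at the transition state would still be less well solvated than the free chloride. The forecaster judged the barrier from these points and guessed a figure for it. The forecaster expected C6-Cl8 to change ahead of S2-C6 because the departing chloride would have to gather charge before the medium rewarded it. It expected a late transition state, with C6-Cl8 already stretched and S2-C6 still long. It expected one stage through a single transition state.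

I fix my terms now. Every energy from here on needs them: unless something else is named, an energy here is an electronic energy at B3LYP-D3(BJ)/ma-def2-SVP (with p functions on hydrogen) in a conductor-like polarizable continuum model of acetonitrile, and a barrier is counted from the complex of the two partners; the geometries were optimised in that medium too. Bond orders are Wiberg bond orders in the IAO basis.

I walk the path from the reactant end. I start with S2-C6 and C6-Cl8. At 23% of the stretch of the path in which the bonds change the electronic energy at B3LYP-D3(BJ)/ma-def2-SVP (with p functions on hydrogen) in a conductor-like polarizable continuum model of acetonitrile is 8.8 kcal/mol above the complex of the two partners, with S2-C6 at 2.75 Å (bond order 0.11), C6-Cl8 at 2.01 Å (0.80).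

Where does the transition state lie? The transition state comes at 52% of the stretch of the path in which the bonds change. The blind forecast that the transition state would be late does not hold: judged by how far the bond changes have come, the transition state is central.

How high is it? The step has a barrier in electronic energy above the complex of the two partners at B3LYP-D3(BJ)/ma-def2-SVP (with p functions on hydrogen) in a conductor-like polarizable continuum model of acetonitrile that comes to 15.6 kcal/mol. Beside it stands a barrier in electronic energy above the complex of the two partners at ωB97M-V/def2-TZVP//B3LYP-D3(BJ)/ma-def2-SVP (with p functions on hydrogen) in a conductor-like polarizable continuum model of acetonitrile that comes to 24.2 kcal/mol. On the height of the climb, the blind forecast of 18.0 kcal/mol for the barrier in electronic energy above the complex of the two partners at B3LYP-D3(BJ)/ma-def2-SVP (with p functions on hydrogen) in a conductor-like polarizable continuum model of acetonitrile lies 2.4 kcal/mol over the calculated value.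

Now the sequence of the two bonds: the blind forecast that C6-Cl8 would change before S2-C6 along the path has the bond orders leaning in its favour: they put C6-Cl8 ahead, though not by enough on every measure for a firm call. As for the shape of the path, the forecast that the path would run in one stage holds: the path has a single stage.

I go on to the far side of the barrier and look at C6-Cl8 and S2-C6 again. At 98% of the stretch of the path in which the bonds change the electronic energy at B3LYP-D3(BJ)/ma-def2-SVP (with p functions on hydrogen) in a conductor-like polarizable continuum model of acetonitrile is 2.5 kcal/mol above the complex of the two partners, with S2-C6 at 1.94 Å (bond order 0.88), C6-Cl8 at 2.81 Å (0.06). At 98% of that stretch the path is not yet at its end: the energy there lies 7.9 kcal/mol above the minimum at the product end of the path. The calculation gives a -5.4 kcal/mol reaction energy in electronic energy between the minima at the two ends of the path at B3LYP-D3(BJ)/ma-def2-SVP (with p functions on hydrogen) in a conductor-like polarizable continuum model of acetonitrile.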